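`CC[CH:3]=[C:8]=O.CC(C)(C)[CH:2]=[C:1]=O`

An ethyl group sits on C3 of the ketene `CC[CH:3]=[C:8]=O`, and C3 also carries one hydrogen; its neighbour C8 carries a double-bonded oxygen and no other substituent. In the second ketene, `CC(C)(C)[CH:2]=[C:1]=O`, a tert-butyl group and one hydrogen sit on C2, and its neighbour C1 likewise bears a double-bonded oxygen alone. The ethyl group is attached to C3 through its methylene end, and the carbon attached to C2 carries three methyl groups. The whole step as drawn is `CC[CH:3]=[C:8]=O.CC(C)(C)[CH:2]=[C:1]=O>>CC[C@H:3]1[C:8](=O)[C@H:2](C(C)(C)C)[C:1]1=O`. As drawn, from left to right, this step is a [2+2] cycloaddition of two ketenes to a cyclobutane-1,3-dione.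

Each ketene brings one carbon-carbon double bond and one carbon-oxygen double bond to the step. Two bonds form between the molecules. C3 of the ethyl ketene bonds to C1 of the tert-butyl ketene, giving the new bond C3-C1. C2 of the tert-butyl ketene bonds to C8 of the ethyl ketene, giving the new bond C8-C2. Each new bond thus joins the carbon bearing the alkyl group in one molecule to the carbon bearing oxygen in the other, and no bond joins C3 to C2 or C8 to C1. The carbon-carbon double bonds of the ketenes change as well: C3-C8 drops to a single bond, and C2-C1 drops to a single bond. Both carbon-oxygen double bonds stand unchanged as drawn, at C8 and at C1. The product `CC[C@H:3]1[C:8](=O)[C@H:2](C(C)(C)C)[C:1]1=O` has a new four-membered carbon ring, with C3, C8, C2 and C1 in that order around it and the two carbonyl groups across the ring from each other. C3 now bears the ethyl group and one hydrogen, C2 bears the tert-butyl group and one hydrogen, and both are drawn as stereocentres with a defined configuration.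

B3LYP-D3(BJ)/def2-SVP for energies, geometries and harmonic frequencies alike, ideal gases at 298.15 K and 1 atm each; in this class two molecules meet at the saddle point, and barriers count from the separated molecules. The Gibbs free energy of activation is the electronic barrier plus the changes in zero-point energy and thermal enthalpy, plus the entropy term, which is minus the temperature times the change in entropy. In electronic energy 14.0 kcal/mol, in free energy 28.5 kcal/mol: this reaction's correction comes to +14.5 kcal/mol. By itself the entropy term is +13.7 kcal/mol: two molecules that moved freely are one unit at the saddle point, and that motion is now vibration. 99 reactions counted for the class: a median correction of +13.8 kcal/mol, four in five between +12.9 kcal/mol and +14.7 kcal/mol; here it lies inside that range. Adding 13.8 kcal/mol to the electronic barrier of each of these reactions gave the one in free energy to within 0.9 kcal/mol in at least four cases in five: the margin to keep. This reaction's own sum, 27.8 kcal/mol, misses the computed 28.5 kcal/mol by 0.7 kcal/mol: inside the margin.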